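`N/[C:2](O)=[C:4](\N)[CH:6]=O`

Both substrates carry an aldehyde group at C6, with the formyl hydrogen H6 on it, and an alkene between C4 and C2, where C2 bears an amino and a hydroxy group. In the step studied, C6-H6 breaks and C2-H6 forms, and the product is a ketene: `N/[C:2](O)=[C:4](\N)[CH:6]=O>>N[C@@H:2](O)[C:4](N)=[C:6]=O` for the amino member and `N/[C:2](O)=[CH:4]/[CH:6]=O>>N[CH:2](O)[CH:4]=[C:6]=O` for the hydrogen member. The reacting atoms form a ring of four atoms at the saddle point. The one thing that is changed is the group on C4, the carbon that bridges C2 and C6. C4 itself receives no new bond to H6 and gives none up, but it is joined to both carbons that do.

From the structures alone, the forecaster reasoned that an amino group on C4 would conjugate with the neighbouring carbonyl (a mistake, since that nitrogen's lone pair can delocalise onto C2 but not into the carbonyl) and so stabilise the starting material. It thought the middle carbon of the three-carbon array would offer a donor no comparable benefit at the saddle point. The forecaster argued that the extra electron density pushed toward C2 and C6 would be unhelpful while H6 is in transit. It also expected no compensation on the ketene side. The forecaster concluded that the amino group would stabilise the reactant more than the saddle point, and it expected the member with hydrogen on C4 to react more easily.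

A word on conventions: unless something else is named, an energy here is an electronic energy at ωB97M-V/def2-TZVP on geometries from B3LYP-D3(BJ)/def2-SVP in the gas phase, and a barrier is counted from the minimum at the reactant end of the path. On the ranking of the two, the blind forecast that the hydrogen member would have the lower barrier holds: the barrier in electronic energy above the minimum at the reactant end of the path at ωB97M-V/def2-TZVP//B3LYP-D3(BJ)/def2-SVP in the gas phase for the hydrogen member, 56.6 kcal/mol, is lower than that for the amino member, 60.7 kcal/mol. The blind forecast of 4.0 kcal/mol for the gap by which the hydrogen member would lie below the other, both barriers taken in electronic energy above the minimum at the reactant end of the path at ωB97M-V/def2-TZVP//B3LYP-D3(BJ)/def2-SVP in the gas phase, came out 0.1 kcal/mol too small, which counts as a hit. Stated as a difference, the barrier in electronic energy above the minimum at the reactant end of the path at ωB97M-V/def2-TZVP//B3LYP-D3(BJ)/def2-SVP in the gas phase of the amino member lies 4.1 kcal/mol above that of the hydrogen member.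

Now to the saddle points themselves. The bond being made goes to C2, next door to the changed position, and here C2-H6 at the transition state of the hydrogen member, 1.55 Å, is longer than that bond at the transition state of the amino member, 1.51 Å. Within the amino member, C2-H6 at the transition state of the amino member, 1.51 Å, and C6-H6, 1.49 Å, are about the same. Within the hydrogen member, C6-H6 at the transition state of the hydrogen member, 1.49 Å, is shorter than C2-H6, 1.55 Å. For what follows, bond orders are Wiberg bond orders in the IAO basis, at B3LYP-D3(BJ)/def2-SVP. Beyond that one distance, the two members are about the same in the C6-H6 distance, the mean share of their change in bond order that the two forming and breaking bonds have made and the synchronicity, all at the transition state. As to the place along the path, the transition state is central in both members. That leaves the question of where the step ends, and in the calculation the reaction energy in electronic energy between the minima at the two ends of the path at ωB97M-V/def2-TZVP//B3LYP-D3(BJ)/def2-SVP in the gas phase for the hydrogen member, 15.7 kcal/mol, is lower than that for the amino member, 21.9 kcal/mol.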